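The left-hand structure of `O=[C:9]1[C@@H:5]2[C@@H](c3cccs3)C[C@@H:7]([CH:8]=[CH:1]2)[O:6]1>>O=[C:9]=[O:6].c1csc([C@H]2C[CH:7]=[CH:8][CH:1]=[CH:5]2)c1` is a bicyclic lactone with C5 and C7 as its bridgeheads, each bearing one hydrogen. The step drawn here, read from left to right, is a retro-Diels-Alder loss of carbon dioxide from the bicyclic adduct of a 2-pyrone and an alkene. Three two-atom bridges join C5 and C7. One is the ester bridge: C9 carries the carbonyl oxygen and is bonded to C5, and O6 is bonded to C9 and to C7. Another consists of C1 and C8, joined by a double bond, with C1 bonded to C5 and C8 bonded to C7. The third is saturated: a methine carbon stands next to C5 and a methylene group next to C7. The methine carbon carries a thienyl group, attached through the ring carbon adjacent to sulfur. In the step, C5-C9 and C7-O6 break. C9 and O6 depart as carbon dioxide, and O6-C9 rises to a double bond. Within the remaining six-membered carbocycle, C5-C1 and C8-C7 each rise to a double bond, and C1-C8 drops to a single bond. The product is a cyclohexadiene with the thienyl-bearing carbon adjacent to C5. Every barrier here is an electronic energy at B3LYP-D3(BJ)/def2-SVP; the zero of every barrier is the reactant at its lowest located minimum; a solvent model enters by single points alone, on the geometries optimised in the gas phase. The barrier of this step is 31.8 kcal/mol in the gas phase, 30.6 kcal/mol in a conductor-like polarizable continuum model of toluene, and the shift is -1.2 kcal/mol. Across the 400 steps counted in this class, the median shift of the barrier is -0.9 kcal/mol; eight of ten lie between -1.2 kcal/mol and -0.3 kcal/mol; this step, itself counted, lies at the lower edge of that span. For a further step that belongs to this class, its barrier in the gas phase less 0.9 kcal/mol stands for the one in the conductor-like model of toluene, the margin being 0.6 kcal/mol, the span's greatest distance from the median; the margin takes up the spread of the shift: how near a continuum model comes to a real solvent is another matter; at 0.6 kcal/mol the margin is over half of the median's 0.9 kcal/mol: the rule says which way the barrier shifts rather than how far. For the step at hand, 31.8 kcal/mol less 0.9 kcal/mol gives 30.9 kcal/mol; the calculation in the conductor-like model of toluene gives 30.6 kcal/mol, and that leaves 0.3 kcal/mol, inside the margin; with nothing taken off the gap would be 1.2 kcal/mol.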